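How high is the barrier for this ring to lose sulfur dioxide, and how far does that number differ from level to level?

Let us start with the molecule as drawn, `CC(=O)OC[C:2]1=[C:7](C)[CH2:8][S:1](=O)(=O)[CH2:3]1`. It is a five-membered ring made of S1, C3, C2, C7 and C8. S1 carries two oxygens and is bonded to the methylene carbons C3 and C8. C2 bears the acetoxymethyl group, C7 bears a methyl group, and a double bond joins C2 to C7. The products are the open diene `C=C(C)C(=C)COC(C)=O` and sulfur dioxide, `O=S=O`.

In this step C8-S1 and C3-S1 break. C8-C7 rises to a double bond, C2-C3 rises to a double bond, and C7-C2 drops to a single bond.

Two questions are open. How high is the saddle point of this step? What do the barrier and the reaction energy come to at each level?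

The saddle point and the minima on both sides were optimised at B3LYP-D3(BJ)/def2-SVP, and each other level named here is a single point on those geometries. Barriers are counted from the reactant at its lowest located minimum; unless something else is named they are given in electronic energy, in the gas phase, at B3LYP-D3(BJ)/def2-SVP.

For this step the calculation finds a barrier of 18.7 kcal/mol in electronic energy above the reactant at its lowest located minimum at B3LYP-D3(BJ)/def2-SVP in the gas phase. Beside it stands a reaction energy of 11.6 kcal/mol in electronic energy between the separate, relaxed molecules of the two sides at B3LYP-D3(BJ)/def2-SVP in the gas phase.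

The next level differs from the geometry's own level in its basis set. Its single point returns a barrier of 24.5 kcal/mol in electronic energy above the reactant at its lowest located minimum at B3LYP-D3(BJ)/def2-TZVP//B3LYP-D3(BJ)/def2-SVP in the gas phase. For the two sides of the step it yields a reaction energy of 14.9 kcal/mol in electronic energy between the separate, relaxed molecules of the two sides at B3LYP-D3(BJ)/def2-TZVP//B3LYP-D3(BJ)/def2-SVP in the gas phase. Going from B3LYP-D3(BJ)/def2-SVP to B3LYP-D3(BJ)/def2-TZVP//B3LYP-D3(BJ)/def2-SVP, in electronic energy in the gas phase, raises the barrier, counted from the reactant at its lowest located minimum, by 5.7 kcal/mol.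

Another basis set comes after that. The single point there yields a barrier of 21.5 kcal/mol in electronic energy above the reactant at its lowest located minimum at B3LYP-D3(BJ)/6-31G(d)//B3LYP-D3(BJ)/def2-SVP in the gas phase. The two sides are then separated by a reaction energy of 14.4 kcal/mol in electronic energy between the separate, relaxed molecules of the two sides at B3LYP-D3(BJ)/6-31G(d)//B3LYP-D3(BJ)/def2-SVP in the gas phase. Going from B3LYP-D3(BJ)/def2-SVP to B3LYP-D3(BJ)/6-31G(d)//B3LYP-D3(BJ)/def2-SVP, in electronic energy in the gas phase, raises the barrier, counted from the reactant at its lowest located minimum, by 2.7 kcal/mol.

The level that comes next shares that basis set. Its single point returns a barrier of 21.8 kcal/mol in electronic energy above the reactant at its lowest located minimum at B3LYP/6-31G(d)//B3LYP-D3(BJ)/def2-SVP in the gas phase. The two sides stand apart by a reaction energy of 5.8 kcal/mol in electronic energy between the separate, relaxed molecules of the two sides at B3LYP/6-31G(d)//B3LYP-D3(BJ)/def2-SVP in the gas phase. Going from B3LYP-D3(BJ)/def2-SVP to B3LYP/6-31G(d)//B3LYP-D3(BJ)/def2-SVP, in electronic energy in the gas phase, raises the barrier, counted from the reactant at its lowest located minimum, by 3.1 kcal/mol.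

The last level brings another functional and another basis set. On the same geometries it yields a barrier of 26.4 kcal/mol in electronic energy above the reactant at its lowest located minimum at M06-2X/6-311+G(d,p)//B3LYP-D3(BJ)/def2-SVP in the gas phase. For the two sides it returns a reaction energy of 15.6 kcal/mol in electronic energy between the separate, relaxed molecules of the two sides at M06-2X/6-311+G(d,p)//B3LYP-D3(BJ)/def2-SVP in the gas phase. Going from B3LYP-D3(BJ)/def2-SVP to M06-2X/6-311+G(d,p)//B3LYP-D3(BJ)/def2-SVP, in electronic energy in the gas phase, raises the barrier, counted from the reactant at its lowest located minimum, by 7.6 kcal/mol.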